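A: In `c12ccccc1C[N:7](C[C@@]2(O)c1ccccc1)C.[CH3:6][Br:3]>>C[N+:7]1(C[C@@](c2ccccc2)(c2ccccc2C1)O)[CH3:6].[Br-:3]` one bond has to form, N7-C6, and one has to break, C6-Br3. The step is a displacement of halide from an alkyl halide by a tertiary amine.

B: What do the two sides look like at N7?

A: In the substrate N7 carries three carbons: its methyl group and two ring methylene carbons. In the product it carries four, with C6 as a second methyl group, and it bears a formal positive charge. Br3 stands alone as the bromide anion. The carbon with the hydroxy and phenyl groups keeps all its bonds.

B: How high is the saddle point between these two sides? And what kind of energy, counted from where, stands behind any number you give me?

A: For all that comes, the measure is gas-phase electronic energy, from the separated molecules, except where stated. Energies and geometries rest on a neural network potential, OrbMol v2. In those terms, this step has a barrier of 21.6 kcal/mol, in electronic energy, above the separated molecules. The path was traced from one starting conformer.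

B: That is the bare electronic energy. What does the free energy look like, and how are the soft vibrations handled?

A: Low modes after Grimme means that each vibration's entropy lies between that of a harmonic oscillator and that of a free rotor, the softer vibration standing closer to the rotor, while zero-point energy and enthalpy stay harmonic. On that treatment the step has a barrier of 34.2 kcal/mol, in free energy (298 K and 1 atm, Grimme's treatment of low modes), above the separate molecules. Free energy in place of electronic energy raises the barrier counted from the isolated molecules by 12.6 kcal/mol.

B: Both of those numbers share one zero. Where else can the count begin?

A: With the two partners held in contact, the calculation places a barrier of 24.3 kcal/mol, in electronic energy, above the two partners' complex. Counting from the partners' complex instead of the separated molecules puts 2.7 kcal/mol on the electronic barrier.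

B: And the free energy from that same zero?

A: There this step shows a barrier of 27.7 kcal/mol, in free energy, above the two partners' complex. The potential approximates ωB97M-V with def2-TZVPD.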